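What happens to the bonds in `C[C@H:1]1[O:4][CH:8]=[C:5]1CC#N>>C/[CH:1]=[C:5](\CC#N)[CH:8]=[O:4]`, and how high is the barrier of this step? In `C[C@H:1]1[O:4][CH:8]=[C:5]1CC#N`, C1 carries a methyl group and a hydrogen and is a stereocentre, C5 carries a cyanomethyl group, and C8 carries a hydrogen. The step drawn here, read from left to right, is a four-electron ring opening of a 2H-oxete. The ring of the reactant has four members, C1, O4, C8 and C5, with its one double bond between C8 and C5. O4-C1 breaks. O4-C8 rises to a double bond, C5-C1 rises to a double bond, and C8-C5 drops to a single bond. In `C/[CH:1]=[C:5](\CC#N)[CH:8]=[O:4]` the ring is gone: O4 is the oxygen of an aldehyde group at C8, and across the new double bond the drawing places the methyl group of C1 and the cyanomethyl group of C5 on the same side. One level throughout, B3LYP-D3(BJ)/def2-SVP, geometries and harmonic frequencies included; 298.15 K, an ideal gas at 1 atm; in this class one molecule passes through the saddle point; each barrier is taken from the reactant at its lowest located minimum. From electronic to Gibbs free energy a barrier adds three changes: zero-point energy, thermal enthalpy, and entropy times minus the temperature. For this step the calculation gives 23.8 kcal/mol in electronic energy and 21.5 kcal/mol in free energy: its correction is -2.3 kcal/mol. One molecule keeps its translation and nearly all its rotation: the entropy term alone comes to -0.6 kcal/mol. -1.9 kcal/mol is the median correction over 251 of the class's steps, and -2.6 kcal/mol to -1.0 kcal/mol holds four in five of them; the step told here lies inside that range. Taking 1.9 kcal/mol off the electronic barrier of each of these steps gave the one in free energy to within 0.9 kcal/mol in at least four cases in five: the margin to keep. For this step the median correction gives 21.9 kcal/mol, the computed barrier 21.5 kcal/mol: a gap of 0.4 kcal/mol, inside the margin.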